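`C[Si](C)(C)[C:8](=[CH2:7])[CH2:9][S@:1](C)=[O:2]`

Bonds to make and break in this step: C7-O2 and C9-S1, in the reaction `C[Si](C)(C)[C:8](=[CH2:7])[CH2:9][S@:1](C)=[O:2]>>C[Si](C)(C)[C:8]([CH2:7][O:2][S:1]C)=[CH2:9]`.

The step drawn here, read from left to right, is a [2,3]-sigmatropic rearrangement of an allylic sulfoxide or selenoxide (the Mislow-Evans type).

Notes on the skeleton of the reactant, an allyl methyl sulfoxide: C8 is the alkene carbon carrying the trimethylsilyl group, C7 is the terminal methylene at the other end of that double bond, and C9 is the methylene linking C8 to the sulfur S1. S1 carries a methyl group and the oxygen O2, and its configuration is specified in the drawing as a stereocentre. C7-O2 forms, joining the terminal methylene to the sulfoxide oxygen. C9-S1 breaks, and the sulfur with its methyl group leaves C9. C8-C9 rises to a double bond, which makes C9 the terminal methylene of the product. C7-C8 drops to a single bond, and S1-O2 drops to a single bond too. The product is a sulfenate ester, with a two-coordinate sulfur between O2 and the methyl group. At the saddle point the reacting atoms S1, O2, C7, C8 and C9 form a ring of five atoms.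

All barriers rest on electronic energies from B3LYP-D3(BJ)/def2-SVP; the geometries are those optimised in the gas phase, and a solvent model enters by single-point energies on them; barriers are heights above the reactant at its lowest located minimum. This step's barrier stands at 16.0 kcal/mol in the gas phase and at 18.2 kcal/mol in a conductor-like polarizable continuum model of acetonitrile: a change of +2.2 kcal/mol. Across the 157 steps counted in this class, the median of the shifts is +2.8 kcal/mol, and +1.9 kcal/mol to +3.4 kcal/mol is the span of eight in ten; this step, itself counted, lies within that span. Turning to a further step of this class, its barrier in the gas phase plus 2.8 kcal/mol stands for the one in the conductor-like model of acetonitrile, the margin being 0.9 kcal/mol (so far does the span reach from its median); no error of a continuum model is in that margin, only the spread of the shift. On the present step 16.0 kcal/mol plus 2.8 kcal/mol comes out at 18.8 kcal/mol, while the conductor-like model of acetonitrile gives 18.2 kcal/mol; the two lie 0.6 kcal/mol apart, inside the margin; the barrier in the gas phase, left as it is, lies 2.2 kcal/mol from the value computed in the conductor-like model of acetonitrile. With the geometries unchanged, a better level, ωB97M-V/def2-TZVP, gives this step a gas-phase barrier of 27.2 kcal/mol.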